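How far does the barrier of this step move between two kinds of calculation, and what do I allow for on a next step of its class?

Start with the groups that the drawing puts on the reacting atoms of `CC[C:9](C)=[C:7]=O.O=[C:6]=[CH:2]C(F)(F)F>>CC[C@:9]1(C)[C:7](=O)[C@@H:2](C(F)(F)F)[C:6]1=O`. The step drawn here, read from left to right, is a [2+2] cycloaddition of two ketenes to a cyclobutane-1,3-dione.

Take the ketene on the left. C9 bears an ethyl group and a methyl group, and it carries no hydrogen. It stands in a double bond to C7, and C7 holds an oxygen atom by a second double bond. Now take the ketene on the right. C2 bears one hydrogen and a trifluoromethyl group, and it stands in a double bond to C6, which holds the other oxygen atom by a double bond. Each molecule therefore offers one carbon with two double bonds, C7 or C6, and one substituted end, C9 or C2.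

Next, pair the atoms across the two molecules. C9 of the ethyl-bearing ketene meets C6 of the other, and C9-C6 is a new bond. C2 meets C7, and C7-C2 is a new bond. Within the original molecules, C9-C7 drops to a single bond, and C2-C6 drops to a single bond. Both oxygen atoms stay doubly bonded to their carbons.

What is new in the product is a four-membered ring of carbon atoms, running C9, C6, C2, C7 and back to C9. C9 now holds its ethyl and methyl groups and both carbonyl carbons, while C2 holds its hydrogen, its trifluoromethyl group and the same two carbonyl carbons.

Counted from the separated molecules: electronic energies, gas phase, geometries from B3LYP-D3(BJ)/def2-SVP throughout. This step's barrier is 8.7 kcal/mol at B3LYP-D3(BJ)/def2-SVP and 12.0 kcal/mol at B3LYP-D3(BJ)/def2-TZVP: it moves by +3.3 kcal/mol. Among the 99 steps of its class computed alike the median move is +3.0 kcal/mol; between +1.7 kcal/mol and +4.0 kcal/mol lie eight of ten: this step lies inside that span. For a next step of this class computed alike: add the class's median to the barrier at B3LYP-D3(BJ)/def2-SVP and allow for 1.3 kcal/mol: so near the sum came to the barrier at B3LYP-D3(BJ)/def2-TZVP in eight of ten or more of these steps. Held against this step: the sum, 11.7 kcal/mol, lies 0.3 kcal/mol from the barrier at B3LYP-D3(BJ)/def2-TZVP, 12.0 kcal/mol: inside the allowance.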